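In `C[N-:9][N+:5]#[C:1]C(F)(F)F`, a trifluoromethyl group stands on the carbon C1 and a methyl group on the nitrogen N9, with N5 between them; N5 carries a formal positive charge and N9 a formal negative charge. In `C[C:2]#[C:6]Br`, a bromine atom stands on C6 and a methyl group on C2. The product as drawn is `C[n:9]1[n:5][c:1](C(F)(F)F)[c:6](Br)[c:2]1C`.

The step drawn here, read from left to right, is a 1,3-dipolar cycloaddition of a nitrile imine to an alkyne.

The nitrile imine contributes the three-atom chain C1, N5 and N9, and the alkyne contributes its two carbons, C6 and C2. Two bonds form: C1-C6 joins the carbon bearing the trifluoromethyl group to the carbon bearing bromine, and N9-C2 joins the methylated nitrogen to the carbon bearing the other methyl group. The product is a pyrazole whose five-membered ring runs N9, N5, C1, C6, C2. C1-N5 and C6-C2, each drawn as a triple bond on the left, are ring bonds on the right, and the product carries no formal charges.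

A barrier is counted from the separated molecules; the structures are the gas-phase ones throughout, and a solvent model is laid on them in single-point calculations; all barriers rest on electronic energies from B3LYP-D3(BJ)/def2-SVP. For this step the calculation gives a barrier of 6.4 kcal/mol in the gas phase and of 7.3 kcal/mol in a conductor-like polarizable continuum model of toluene; the shift with the change of medium is +0.9 kcal/mol. In the class as counted, 341 steps, the median of the shifts is +1.2 kcal/mol, and +0.8 kcal/mol to +1.7 kcal/mol is the span of eight in ten; this step is one of the counted; it lies within that span. With a further step of the class in view, the barrier in the conductor-like model of toluene is estimated as the one in the gas phase plus 1.2 kcal/mol; the margin on that is 0.5 kcal/mol, the span's greatest distance from the median; the margin takes up the spread of the shift: how near a continuum model comes to a real solvent is another matter. Taking this step as the case, 6.4 kcal/mol plus 1.2 kcal/mol is 7.6 kcal/mol, beside 7.3 kcal/mol computed in the conductor-like model of toluene, a distance of 0.3 kcal/mol, inside the margin; the barrier in the gas phase, left as it is, lies 0.9 kcal/mol from the value computed in the conductor-like model of toluene.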